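`C[SiH:8](C)[CH2:3]/[CH:6]=[CH:2]/c1ccccc1>>C[SiH:8](C)[C@@H:2](c1ccccc1)[CH:6]=[CH2:3]`

`CC(C)C/[CH:2]=[CH:6]/[CH2:3][SiH:8](C)C>>CC(C)C[C@H:2]([CH:6]=[CH2:3])[SiH:8](C)C`

One class holds both reactions shown: taken from left to right as drawn, either one is a 1,3-silyl shift of an allylsilane.

The single change between the two structures is the group on C2: a phenyl group in the phenyl member, an isobutyl group in the isobutyl member. On the left-hand side of each reaction stands an open-chain allylsilane: the dimethylsilyl group, through its silicon atom Si8, is attached to the methylene carbon C3, C3 is attached to C6, and C6 is double-bonded to C2. On the right-hand side stands an isomer of that molecule, with a terminal vinyl group made up of C6 and C3 attached to C2. In both members the right-hand side has Si8-C2 as a new bond, and Si8-C3 is lost. C3-C6 rises to a double bond, and C6-C2 drops to a single bond. On both sides the varied group is bonded directly to C2, an atom whose bonds change. The atom attached to C2 is a ring carbon in the phenyl member and a methylene carbon in the isobutyl member. On the left-hand side C2, C6 and C3 lie between the varied group and Si8; on the right-hand side C2 alone lies between them.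

Structures are not part of the comparison: reactants and products are the gas-phase ones in both media; both reaction energies are defined alike: the difference between the reactant and the product, each at its lowest located minimum, with the left-hand side subtracted; the four reaction energies are electronic energies, computed at B3LYP-D3(BJ)/def2-SVP; a difference of 1.0 kcal/mol or less is too close to call; above that, the lower reaction energy is the more negative or less positive one.

Taken in the gas phase, the reaction energy is 5.4 kcal/mol in the phenyl member's case and 3.2 kcal/mol in the isobutyl member's: the isobutyl member is lower in reaction energy by 2.2 kcal/mol.

The reaction energies in a conductor-like polarizable continuum model of toluene are 5.5 kcal/mol (the phenyl member) and 3.2 kcal/mol (the isobutyl member); the two differ by 2.3 kcal/mol, with the isobutyl member the lower.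

The isobutyl member's reaction energy less the phenyl member's equals the energy of an exchange on paper, in which the isobutyl member's reaction runs forwards and the phenyl member's backwards.

On going from the gas phase to the conductor-like model of toluene the reaction energy of the phenyl member shifts by +0.1 kcal/mol, the one of the isobutyl member by 0.0 kcal/mol: the difference goes from -2.2 kcal/mol to -2.3 kcal/mol, a change of 0.1 kcal/mol.

Within the class (241 counted pairs from 183 reactions), signs aside, the median is 0.1 kcal/mol for a reaction energy's shift and 0.1 kcal/mol for a difference's change, and 0.3 kcal/mol bounds the change in eight pairs out of ten; of 133 pairs with a lower member in the gas phase, that member is still the lower in the conductor-like model of toluene in 127, the other one in none, and the call is too close in 6; this pair was itself counted.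

In the case of one more pair from this class, take the difference in the conductor-like model of toluene to be its value in the gas phase: within 0.3 kcal/mol of that value eight times out of ten; of the 133 ranked pairs the ranking survives in 127; here the difference is no steadier than a single reaction energy, whose median shift is 0.1 kcal/mol against 0.1 kcal/mol; the counts compare one setting with the other and give no verdict on the continuum model.

Carried over unchanged, this pair's difference would be off by 0.1 kcal/mol, within the 0.3 kcal/mol allowed; in the gas phase as in the conductor-like model of toluene, the lower reaction energy belongs to the isobutyl member.

How often such an estimate holds was counted on some computed cases of the class; for further cases it may hold less often.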